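`c1(Cl)ccc(F)c(Cl)c1[C@H](Oc1ccc2ncc(/[CH:7]=[CH:5]/C(=O)O)cc2c1)C.[cH:6]1[cH:9][cH:3]o[cH:1]1`

The bonds you have to make are C7-C3 and C5-C1, and you can read both off the drawn reaction: `c1(Cl)ccc(F)c(Cl)c1[C@H](Oc1ccc2ncc(/[CH:7]=[CH:5]/C(=O)O)cc2c1)C.[cH:6]1[cH:9][cH:3]o[cH:1]1>>[CH:6]1[C@H:1]2[C@H:5](C(=O)O)[C@@H:7](c3cc4c(ccc(c4)O[C@@H](c4c(ccc(F)c4Cl)Cl)C)nc3)[C@@H:3]([CH:9]=1)O2`. What has to break? No atom leaves either partner. In the product, C7-C5 falls to a single bond, C3-C9 and C6-C1 drop to single bonds too, and C9-C6 becomes double.

Read left to right, the step is a Diels-Alder reaction.

Now look at the neighbours of the reacting atoms. C5 carries the carboxylic acid group, and C7 carries the fused ring system with the nitrogen. C3 and C1 are the two furan carbons bonded to the ring oxygen, and in the product that oxygen bridges C1 and C3. Do the two ends of the alkene bond alike? Which partner gives charge to the other?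

GFN2-xTB yielded both the charges and the Wiberg bond orders. OrbMol v2 (a neural network potential) gave structures and energies. The potential approximates ωB97M-V/def2-TZVPD. A small network taught on similar steps at the potential's target DFT level corrected both geometries and energies.

How long are the new bonds at the saddle point? C5-C1 at the transition state, 2.13 Å, is longer than C7-C3, 2.07 Å. And what about their bond orders? The optimised structure has a bond order of 0.39 for C7-C3 at the saddle point and a bond order of 0.35 for C5-C1. What of the bonds that were there in the reactants? The alkene link shows a bond order of 1.38 for C7-C5 in the transition state, and the furan ring has a bond order of 1.28 for C3-C9, a bond order of 1.57 for C9-C6 and a bond order of 1.30 for C6-C1. Which way does the charge go? The furan has given up electron density at the saddle point, and the substrate has taken up electron density at the transition state.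

Turn now to the product, where you find C7-C3 measuring 1.57 Å at the product end of the path and C5-C1 at 1.56 Å in the path's last minimum.

Now the energies: barriers are counted from the two partners' complex, in gas-phase electronic energy. How high does the barrier lie? The calculation yields a barrier that comes to 26.5 kcal/mol. And where does the step finish? You arrive at a reaction energy that comes to -3.0 kcal/mol, from one end of the path to the other. The start is one located arrangement of the partners, in one conformer, which need not be the lowest. The carbonyl group on the alkene lies away from the diene (exo), and the other approach is not told here.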